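`C[C:9]1=[CH:10][C@H:3]2[C:7](=O)[O:11][C@@H:5]1[CH:6]=[C:2]2C(F)(F)F>>C[c:9]1[cH:10][cH:3][c:2](C(F)(F)F)[cH:6][cH:5]1.O=[C:7]=[O:11]`

`CC(C)(C)[C:2]1=[CH:6][C@H:5]2[C:9](C)=[CH:10][C@@H:3]1[C:7](=O)[O:11]2>>CC(C)(C)[c:2]1[cH:3][cH:10][c:9](C)[cH:5][cH:6]1.O=[C:7]=[O:11]`

One class holds both reactions shown: taken from left to right as drawn, either one is a retro-Diels-Alder loss of carbon dioxide from the bicyclic adduct of a 2-pyrone and an alkyne.

The two reactions differ in the group on C2: a trifluoromethyl group in the trifluoromethyl member, a tert-butyl group in the tert-butyl member. On the left-hand side of each stands one bicyclic molecule: a six-membered carbon ring of C2, C3, C10, C9, C5 and C6, with double bonds C10-C9 and C2-C6, bridged between C3 and C5 by a two-atom unit of C7 and O11, in which C7 carries a carbonyl oxygen. On the right-hand side stand two molecules: a benzene ring bearing the group and a methyl group, and carbon dioxide. Both members change the same bonds. C3-C7 and C5-O11 break. O11-C7 rises to a double bond. Within the ring, C3-C10, C3-C2, C9-C5 and C5-C6 gain double-bond character, and C10-C9 and C2-C6 become bonds of the benzene ring. On the left-hand side the changed group stands on C2, an atom of C3-C2 and C2-C6, next to C3, the atom bonded to C7, and two bonds from C5. On the right-hand side it stands on the same atom, C2, across the benzene ring from C9, which bears the methyl group.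

Both reaction energies are defined alike: the difference between the separate, relaxed molecules of the two sides, with the left-hand side subtracted; reactants and products keep the structures optimised at B3LYP-D3(BJ)/def2-SVP, at whichever level their energy is computed; what is compared throughout is the electronic reaction energy in the gas phase; which member has the lower, that is the more negative, reaction energy is said only for differences above 1.0 kcal/mol.

At B3LYP/def2-SVP, -52.5 kcal/mol is computed as the reaction energy of the trifluoromethyl member, -48.2 kcal/mol as that of the tert-butyl member: a difference of 4.3 kcal/mol, and the trifluoromethyl member lies lower.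

For the reaction energy at B3LYP-D3(BJ)/def2-SVP the calculation returns -47.0 kcal/mol for the trifluoromethyl member and -42.2 kcal/mol for the tert-butyl member; the difference comes to 4.8 kcal/mol, and the lower value belongs to the trifluoromethyl member.

On paper, the tert-butyl member's reaction forwards and the trifluoromethyl member's backwards add up to an exchange, whose energy is the tert-butyl member's reaction energy less the trifluoromethyl member's.

The shifts from B3LYP/def2-SVP to B3LYP-D3(BJ)/def2-SVP are +5.5 kcal/mol (the trifluoromethyl member) and +6.0 kcal/mol (the tert-butyl member): the difference goes from +4.3 kcal/mol to +4.8 kcal/mol, a change of 0.5 kcal/mol.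

For 329 counted pairs from 247 reactions of the class, the median shift of a reaction energy is 5.8 kcal/mol in size, the median change of a difference 0.2 kcal/mol; eight in ten differences change by 0.4 kcal/mol or less; for the 251 pairs that can be ranked at B3LYP/def2-SVP, the ranking at B3LYP-D3(BJ)/def2-SVP is the same in 239, reversed in none and too close to call in 12; this pair is one of the pairs counted for the class.

If a further pair from the class is to be judged, the difference at B3LYP/def2-SVP is kept as the estimate at B3LYP-D3(BJ)/def2-SVP, with 0.4 kcal/mol either way covering eight cases out of ten; the ranking is kept in 239 of 251 ranked pairs; one reaction energy alone shifts by 5.8 kcal/mol in the median, at least double the 0.2 kcal/mol of a difference; agreement between the two settings is counted; the accuracy of either level is a separate matter.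

Held against that rule, this pair's difference changes by 0.5 kcal/mol, outside the rule's 0.4 kcal/mol; and the trifluoromethyl member keeps the lower reaction energy from B3LYP/def2-SVP to B3LYP-D3(BJ)/def2-SVP.

How often such an estimate holds was counted on some computed cases of the class; for further cases it may hold less often.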